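`COc1cccc(/[CH:9]=[S+:4]/[O-:2])c1.FC(F)(F)[C:5]#[CH:6]`

Read from the drawing, C9 of `COc1cccc(/[CH:9]=[S+:4]/[O-:2])c1` carries one hydrogen and a benzene ring, and that ring has a methoxy group meta to C9. C9 is doubly bonded to S4, and S4 carries O2. Sulfur bears the formal positive charge and oxygen the formal negative one, and across the carbon-sulfur double bond O2 stands trans to the aryl ring. The partner, `FC(F)(F)[C:5]#[CH:6]`, is a terminal alkyne. Of its two triple-bonded carbons, C5 carries a trifluoromethyl group and C6 carries one hydrogen.

Two new bonds join these molecules in the same step. C9-C5 forms between the aryl-bearing carbon and the substituted carbon of the alkyne, and O2-C6 forms between the oxygen and the hydrogen-bearing carbon of the alkyne. In that step C9-S4 drops to a single bond and C5-C6 drops to a double bond. S4 and O2 are drawn singly bonded on both sides.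

The product is `COc1cccc([C@H:9]2[S:4][O:2][CH:6]=[C:5]2C(F)(F)F)c1`. It contains a five-membered ring. Going round this ring, the atoms run S4, O2, C6, C5, C9 and back to S4, and the drawn product carries no formal charges. The methoxy-bearing aryl ring remains on C9, which also retains its hydrogen and is a stereocentre, drawn as a single configuration. The trifluoromethyl group remains on C5, one end of the ring's carbon-carbon double bond and the direct neighbour of C9. The other end of that double bond is C6, which carries its hydrogen and is bonded to O2.

A card of this reaction's class is counted over 49 reactions that we have computed ourselves, each with a path that joins its two ends; each is, as drawn, a 1,3-dipolar cycloaddition of a sulfine (a thiocarbonyl oxide) to an alkyne; all of them are computed here along the path that bonds the substituted carbon of the alkyne to the carbon end of the dipole, and vary in the group trans to the oxygen on the thiocarbonyl S-oxide's hydrogen-bearing carbon and in the group on the triple bond; of this reaction the same holds, and the card was counted without it. Energies are electronic energies at ωB97M-V/def2-TZVP//B3LYP-D3(BJ)/def2-SVP in the gas phase; a barrier counts from the separated molecules. From 14.8 kcal/mol to 23.4 kcal/mol run the middle eight tenths of the card's barriers; their median, 16.8 kcal/mol, is what the card estimates for this reaction. Tried on its own members, each left out in turn, the median of the others misses the calculated barrier by 2.6 kcal/mol on the mean; 53% of these estimates lie within two kcal/mol. This reaction's calculated barrier is 14.8 kcal/mol. Against the card's middle eight tenths this barrier lies at the span's lower edge. At 2.0 kcal/mol too high, the estimate's miss is smaller than the card's mean error of 2.6 kcal/mol. At the saddle point, for C9-C5 the card's middle eight tenths run from 2.29 Å to 2.43 Å; the median of all, 2.35 Å, is the estimate; the calculated length, 2.35 Å, lies 0.00 Å from it; for O2-C6 the card's middle eight tenths run from 1.92 Å to 2.09 Å; the median of all, 2.02 Å, is the estimate; the calculated length, 2.01 Å, lies 0.01 Å from it. Which of the two forming bonds is the longer, the estimate has right: C9-C5. The saddle point is early, judged by how far the bond changes have come.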